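The alkene `N#C[CH:10]=[CH2:9]` has two carbon atoms joined by a double bond: C10 carries a cyano group and one hydrogen, and C9 is a methylene end with two hydrogens. The cyano group is thus the sole substituent on the double bond. The second molecule, `FC(F)(F)[C:1](=[O:3])[O:2][OH:7]`, is a peracid. Its carbonyl carbon C1 bears a trifluoromethyl group, the doubly bonded oxygen O3 and the singly bonded oxygen O2. O2 is joined to O7, and O7 carries H7, so a chain of two oxygen atoms ends in a hydroxyl group. Drawn as an equation, the step is `N#C[CH:10]=[CH2:9].FC(F)(F)[C:1](=[O:3])[O:2][OH:7]>>N#C[C@H:10]1[CH2:9][O:7]1.FC(F)(F)[C:1]([OH:3])=[O:2]`. As drawn, from left to right, this step is an epoxidation of an alkene by a peracid (the Prilezhaev reaction).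

The trifluoromethyl group and the cyano group keep all their bonds as drawn, and the changes lie elsewhere. On the peracid side, the O7-O2 bond breaks and the O7-H7 bond breaks, which leaves O7 bonded to neither of its former neighbours. On the alkene side, C9-O7 forms, C10-O7 forms, and C9-C10 drops to a single bond. H7 acquires a new partner, as the H7-O3 bond forms. Within the carboxyl unit, C1-O3 drops to a single bond and O2-C1 rises to a double bond, so the two oxygen atoms on C1 exchange their roles: O3 is now the hydroxyl oxygen and O2 the carbonyl oxygen. The equation shows no intermediate between the two sides. New on the alkene side is a three-membered ring of C9, C10 and O7, an epoxide, in which C10 bears the cyano group and is drawn with a defined configuration. Both barriers count from the separated molecules, at B3LYP-D3(BJ)/def2-SVP, with geometries and harmonic frequencies of that level, as ideal gases at 298.15 K and 1 atm each; in this class two molecules meet at the saddle point. The Gibbs free energy of activation is the electronic barrier plus the changes in zero-point energy and thermal enthalpy, plus the entropy term, which is minus the temperature times the change in entropy. This reaction's barrier: 14.0 kcal/mol in electronic energy, 24.6 kcal/mol in free energy; the correction is +10.6 kcal/mol. Two molecules become one unit at the saddle point, so free motion turns into vibration: the entropy term alone comes to +10.7 kcal/mol. 177 reactions counted for the class: a median correction of +10.8 kcal/mol, four in five between +10.2 kcal/mol and +11.8 kcal/mol; here it lies inside that range. A margin of 1.0 kcal/mol around the electronic barrier plus 10.8 kcal/mol took in at least four in five of these reactions: keep it for a further reaction. 14.0 kcal/mol plus 10.8 kcal/mol makes 24.8 kcal/mol; computed: 24.6 kcal/mol; the gap, 0.2 kcal/mol, lies inside the margin. B3LYP-D3(BJ)/def2-SVP puts this step's electronic barrier too low. On the same geometries ωB97M-V/def2-TZVP gives this step an electronic barrier of 26.9 kcal/mol, though it may overshoot there.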